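`[Ru:1]<-1(=[CH:5]C)([Cl:2])([Cl:6])(<-[CH:4](CC(C)(/C=C2\[C@H](C(=C)C)CCC2=O)C)=[CH2:3]1)<-[P](C1CCCCC1)(C1CCCCC1)C1CCCCC1`

The organic partner is a terminal alkene, C3-C4, held side-on by Ru1. The chain on C4 passes a quaternary carbon and ends in a cyclopentanone that carries an isopropenyl group. On the same metal sits the ethylidene carbon C5, with its methyl group. The step reads: `[Ru:1]<-1(=[CH:5]C)([Cl:2])([Cl:6])(<-[CH:4](CC(C)(/C=C2\[C@H](C(=C)C)CCC2=O)C)=[CH2:3]1)<-[P](C1CCCCC1)(C1CCCCC1)C1CCCCC1>>[Ru:1]1([C@@H:4](CC(/C=C2/C(CC[C@H]2C(=C)C)=O)(C)C)[CH2:3][C@@H:5]1C)([Cl:6])([Cl:2])<-[P](C1CCCCC1)(C1CCCCC1)C1CCCCC1`. The step is the closure of a four-membered ring from a ruthenium carbene and a bound alkene. In the starting complex Ru1 holds tricyclohexylphosphine and two chloride ligands. As drawn, C5-C3 forms; the side-on hold of the alkene gives way to a bond from C4 to Ru1. The source of coordinates and energies is OrbMol v2 (a neural network potential); OrbMol v2 imitates ωB97M-V/def2-TZVPD, and a small network taught at that level on like steps corrected both geometries and energies. All three points were treated as singlets.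

The forecaster had the structures, the type of step, the method and a remark on the start, and no number. The forecaster judged that the phosphine, a strong electron donor with a large cone, and the electronegative chlorides left the metal rich enough to push density into the alkene while still accepting density from it. It reasoned that this favoured ring closure, though less than a stronger carbon-based donor would have, as the phosphine stabilises the new ring only moderately. It judged the joining of C5, which bears a methyl group, to C3, the unsubstituted alkene terminus, a favourable match at the least hindered carbon. It expected the substituents on C4 and C5 to have to fit beside the cyclohexyl groups and the chlorides, and it reasoned that this crowding added some energy to both the saddle point and the product, compared with the parent ethylene and methylidene case. It reasoned that ring strain offset much of the gain from exchanging a carbon-carbon pi bond and a metal-carbon pi bond for sigma bonds, and it expected a step near thermoneutral, slightly uphill on account of the substituents. It judged the barrier modest, the metal and the carbon fragments being already preorganised, and it expected a saddle point central to slightly late.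

How tall is the climb from the held alkene to the ring? Counting starts at the starting form, with gas-phase electronic energy. The calculation shows a climb of 2.2 kcal/mol to the saddle point. One initial conformer lies behind the barrier. The guess of 9.0 kcal/mol for the barrier came out 6.8 kcal/mol too high. The end lies 3.6 kcal/mol below the start. The guess of 1.5 kcal/mol for the end minus the start turned out 5.1 kcal/mol too high. The same profile gives 5.8 kcal/mol for the reverse step. One barrier of the step, forward or back, lies near the error of the method. The electronic energies hold no zero-point energy.

The geometry follows the new bond. C5-C3 is 2.12 Å at the transition state and 1.56 Å in the product form. The guess for C5-C3 at the saddle point, 2.08 Å, was 0.04 Å too short. C4-C3 passes from 1.36 Å through 1.41 Å at the saddle point to 1.62 Å. Ru1-C4 passes from 2.11 Å in the transition state to 1.93 Å in the product form. At the transition state Ru1-C5 comes to 1.84 Å; it is 1.82 Å in the reactant form and 1.98 Å in the product form. The angle C5-Ru1-C4 moves from 109° in the reactant form to 97° in the transition structure and to 89° in the product form. The ring of the end runs through Ru1, C4, C3 and C5, with the methyl group on C5 and the chain on C4. At the end C3 is within reach of Ru1, a contact that is not drawn. Ru1-C3 passes from 2.27 Å in the transition structure to 2.19 Å in the product form. The phosphine and the chlorides stay on Ru1 from start to end. The angle Cl6-Ru1-Cl2 is 177° in the reactant form, 177° in the transition structure and 178° in the product form.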